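What sits on or next to the reacting atoms in `C1CC=C(C)[C@@H]1NC(N(C[CH:3]=[CH2:8])c1[c:4]cc(C#N)c(S(=O)(C(C)(C)C)=O)c1O)=O>>N(C(N1c2c(O)c(c(C#N)c[c:4]2[C@@H:3]([CH2:8])C1)S(=O)(=O)C(C)(C)C)=O)[C@H]1C(C)=CCC1`? C4 is a ring carbon that carries the unpaired electron as drawn, and one of its neighbours bears the urea nitrogen. C3 is the inner carbon of the allyl group on that same nitrogen, and C8 is the terminal methylene of that group. The hydroxyl, tert-butyl sulfonyl and cyano groups sit on other ring carbons. What has to change? The C3-C4 bond forms, and C8-C3 becomes single.

The change drawn is an attack of an aryl radical on an allyl group that closes a five-membered ring.

How hard should that be? The forecaster reasoned that the aryl radical would be very reactive, since a strong carbon-carbon sigma bond would replace a weak pi bond. The step should therefore be strongly exothermic, with an early transition state. The tether should add some cost, since the in-plane radical orbital would have to meet the alkene through distortion at the nitrogen. The forecaster thought that the radical formed at C8 would not be especially stabilized, and that this would keep the barrier from vanishing. An early transition state should also leave the forming bond long.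

So how long is that bond at the saddle point? The optimised structure shows C3-C4 at 2.30 Å at the saddle, beside C8-C3 at 1.35 Å at the saddle point. The forecast of 2.30 Å for C3-C4 turned out right to the printed digit. For comparison, the reactant has C8-C3 of length 1.33 Å at the reactant end of the path. The product has C3-C4 of length 1.52 Å in the path's last minimum and a C8-C3 distance of 1.48 Å at the path's end.

What remains to be known is the energy. Here barriers start from the starting minimum, in gas-phase electronic energy. A neural network potential named OrbMol v2 provided both geometries and energies. What is the barrier? The calculation yields a 1.5 kcal/mol barrier. The blind forecast of 6.0 kcal/mol for the barrier proved 4.5 kcal/mol too high. And the balance of the step? It comes to a -33.9 kcal/mol reaction energy between the two end minima. The path started from one initial conformer. The potential imitates ωB97M-V with def2-TZVPD.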